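`C=C/[CH:7]=[CH:9]\[CH:1]=[CH:5]/[CH2:2]C(F)(F)F>>C=C[CH2:7]/[CH:9]=[CH:1]\[CH:5]=[CH:2]\C(F)(F)F`

`C=C/[CH:7]=[CH:9]\[CH:1]=[CH:5]/[CH2:2]c1ccc(Cl)cc1>>C=C[CH2:7]/[CH:9]=[CH:1]\[CH:5]=[CH:2]\c1ccc(Cl)cc1`

The two reactions drawn here belong to one class: read from left to right, each is a [1,5]-sigmatropic hydrogen shift.

Only one thing differs between these two drawings: the group on C2, which is a trifluoromethyl group in the trifluoromethyl member and a 4-chlorophenyl ring in the 4-chlorophenyl member. The rest of each molecule is the same open chain of seven carbons with three double bonds in a row. It starts at a vinyl end, continues through the C9-C7 double bond and then the C5-C1 double bond, and stops at C2. That last carbon is a saturated methylene carbon, joined to C5 and carrying the group and H2.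

In both members, H2 leaves C2 and ends up on C7: the H2-C7 bond forms and the H2-C2 bond breaks. The chain between those two carbons rearranges. C2-C5 rises to a double bond, C1-C9 rises to a double bond, C5-C1 drops to a single bond and C9-C7 drops to a single bond. The vinyl end stays as drawn.

The changed group sits directly on C2, the carbon that gives up H2. Each product is an isomer of its reactant. C7 is now a methylene carbon between the vinyl end and a diene, whose double bonds are C9-C1 and C5-C2, and the group stands on C2 at the end of that diene.

Either member's barrier starts from the reactant at its lowest located minimum; gaps of 1.0 kcal/mol or less are left uncalled; no structure is optimised anew for the other kind of energy: geometries and harmonic frequencies are those of B3LYP-D3(BJ)/def2-SVP; the level and the medium stay the same throughout: B3LYP-D3(BJ)/def2-SVP, in the gas phase; 298.15 K and 1 atm, ideal gas, are the conditions of the free energies.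

For the trifluoromethyl member the barrier in electronic energy is 40.3 kcal/mol, for the 4-chlorophenyl member it is 35.9 kcal/mol; between the two lies a gap of 4.4 kcal/mol, the 4-chlorophenyl member being the lower.

In free energy the barrier is 38.2 kcal/mol for the trifluoromethyl member and 34.5 kcal/mol for the 4-chlorophenyl member; the 4-chlorophenyl member's is the lower by 3.7 kcal/mol.

The change from electronic energy to free energy moves the trifluoromethyl member's barrier by -2.1 kcal/mol and the 4-chlorophenyl member's by -1.4 kcal/mol; the 4-chlorophenyl member's barrier less the trifluoromethyl member's makes a gap of -4.4 kcal/mol before the change and of -3.7 kcal/mol after, a move of 0.7 kcal/mol.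

Across 146 counted pairs of 105 reactions in this class, barriers move by 1.7 kcal/mol in the median, gaps by 0.3 kcal/mol, each taken without its sign; in eight of ten pairs the gap moves by 0.8 kcal/mol at most; where the gap is called in electronic energy, in 58 pairs, the order holds in free energy in 53, turns in none and is too close to call in 5; this pair is among those counted.

If a further pair of this class is in question, take the gap in electronic energy as the estimate of the gap in free energy, usually to within 0.8 kcal/mol; the barriers themselves move at least twice as far: 1.7 kcal/mol in the median against 0.3 kcal/mol; how true the harmonic treatment is lies outside these numbers.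

This pair's gap moves by 0.7 kcal/mol, within the 0.8 kcal/mol that eight of ten keep; the 4-chlorophenyl member has the lower barrier in electronic energy and in free energy alike: the order holds.

How often such an estimate holds was counted on some computed cases of the class; for further cases it may hold less often.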